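We begin at the reactant end of the path, with both partners drawn out in full on the board: `C1CC[S:9]CC1.C1CC1[CH2:8][Br:1]>>C1CC[S+:9]([CH2:8]C2CC2)CC1.[Br-:1]`. On the left stand two neutral molecules. One is a saturated six-membered ring that holds a single sulfur atom between five carbon atoms. The other is a three-membered carbon ring carrying a methylene group, and that methylene group carries a bromine atom. Let us put labels on the atoms we care about: the ring sulfur is S9, the methylene carbon is C8 and the bromine is Br1.

The step drawn here, read from left to right, is a bimolecular alkylation of a sulfide by an alkyl halide to a sulfonium salt.

Now we compare the two sides of the arrow. On the right, S9 has three bonds to carbon and a formal positive charge, and Br1 stands alone with a formal negative charge. The six-membered ring and the three-membered ring are both still there on the right, and the only atoms whose connections differ are S9, C8 and Br1. S9-C8 forms and C8-Br1 breaks, so exactly two bonds change. C8 is the one atom that both changing bonds touch.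

Before we walk along the path, we fix our terms. Unless something else is named, an energy here is an electronic energy at B3LYP-D3(BJ)/ma-def2-SVP (with p functions on hydrogen) in a conductor-like polarizable continuum model of acetonitrile, and a barrier is counted from the complex of the two partners; the geometries were optimised in that medium too. Bond orders are Wiberg bond orders in the IAO basis.

We keep our eyes on the three labelled atoms as we go, and the distances to watch are those of S9-C8 and C8-Br1. We stop to look at these two bonds: 26% into the stretch of the path in which the bonds change, the electronic energy at B3LYP-D3(BJ)/ma-def2-SVP (with p functions on hydrogen) in a conductor-like polarizable continuum model of acetonitrile stands at 9.6 kcal/mol above the complex of the two partners; S9-C8 is 2.91 Å long (bond order 0.11), C8-Br1 is 2.41 Å long (0.62).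

Now the saddle point itself. Where does the transition state lie on this path? The transition state comes at 46% of the stretch of the path in which the bonds change. How high is it? We find a barrier in electronic energy above the complex of the two partners at B3LYP-D3(BJ)/ma-def2-SVP (with p functions on hydrogen) in a conductor-like polarizable continuum model of acetonitrile that comes to 11.7 kcal/mol. Beside it stands a barrier in electronic energy above the complex of the two partners at ωB97M-V/def2-TZVP//B3LYP-D3(BJ)/ma-def2-SVP (with p functions on hydrogen) in a conductor-like polarizable continuum model of acetonitrile that comes to 18.2 kcal/mol.

And how much of the change in bond order is done at that point? The two forming and breaking bonds have made 45% of their change in bond order at the transition state, on average: by that measure (under 40% early, over 60% late) it is central; where it lies on the way, in per cent of the stretch, is another measure. Along the path the bonds change in one stage.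

On the far side of the transition state we return to S9-C8 and C8-Br1: 73% into the stretch of the path in which the bonds change, the electronic energy at B3LYP-D3(BJ)/ma-def2-SVP (with p functions on hydrogen) in a conductor-like polarizable continuum model of acetonitrile stands at 7.8 kcal/mol above the complex of the two partners; S9-C8 is 2.33 Å long (bond order 0.60), C8-Br1 is 2.94 Å long (0.12). The point at 73% of that stretch is not the path's end: its energy stands 19.6 kcal/mol above the minimum at the product end of the path. For the whole step we have a reaction energy of -11.8 kcal/mol in electronic energy between the minima at the two ends of the path at B3LYP-D3(BJ)/ma-def2-SVP (with p functions on hydrogen) in a conductor-like polarizable continuum model of acetonitrile.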